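`CC[C:7]#[N+:8][S-:3].CS[CH:4]=[CH2:2]>>CC[C:7]1=[N:8][S:3][C@H:4](SC)[CH2:2]1`

`Fc1ccccc1[C:7]#[N+:8][S-:3].CS[CH:4]=[CH2:2]>>CS[C@H:4]1[S:3][N:8]=[C:7](c2ccccc2F)[CH2:2]1`

One class holds both reactions shown: taken from left to right as drawn, either one is a 1,3-dipolar cycloaddition of a nitrile sulfide to an alkene.

The two reactions differ at one place: the group on C7 is ethyl in the ethyl member and 2-fluorophenyl in the 2-fluorophenyl member. The left-hand side of the ethyl member holds two separate molecules, the nitrile sulfide that carries the ethyl group and methyl vinyl sulfide. The left-hand side of the 2-fluorophenyl member holds the nitrile sulfide that carries the 2-fluorophenyl group and the same methyl vinyl sulfide. In each nitrile sulfide the chain runs C7, N8, S3, with a positive formal charge on N8 and a negative one on S3. In the alkene, C2 is the methylene end and C4 bears the methylthio group. The right-hand side of each member is one molecule with a five-membered ring of C7, N8, S3, C4 and C2, and it carries no formal charges. In both members, C7-C2 and S3-C4 are new bonds. C2-C4 drops to a single bond, and C7-N8 is drawn triple on the left and double on the right. The changed group is bonded to C7 on both sides, directly on an atom whose bonds change. The ethyl group is attached through its methylene carbon. The fluorine of the 2-fluorophenyl group stands on the ring carbon adjacent to the one bonded to C7.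

Lower means more negative or less positive, and a lower member is named only where the two differ by more than 1.0 kcal/mol; a reaction energy is, for both members, the difference between the separate, relaxed molecules of the two sides, left-hand side subtracted from right-hand side; neither the level nor the medium changes: each number is a reaction energy at B3LYP-D3(BJ)/def2-SVP in the gas phase; reactants and products keep the structures optimised at B3LYP-D3(BJ)/def2-SVP, where their harmonic frequencies are computed as well; in the free energies the temperature is 298.15 K and each molecule is an ideal gas at 1 atm; where two molecules become one, the free motion of two is traded for vibration in one, and the entropy so lost puts the reaction energy in free energy above the electronic one.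

For the reaction energy in electronic energy the calculation returns -46.3 kcal/mol for the ethyl member and -45.1 kcal/mol for the 2-fluorophenyl member; the two differ by 1.2 kcal/mol, with the ethyl member the lower.

In free energy the ethyl member shows a reaction energy of -28.2 kcal/mol, the 2-fluorophenyl member one of -27.7 kcal/mol; neither is named as the lower, since 0.5 kcal/mol is too close to call.

Run the 2-fluorophenyl member's reaction forwards and the ethyl member's backwards, on paper: the energy of that exchange is the 2-fluorophenyl member's reaction energy less the ethyl member's.

From electronic energy to free energy, +18.1 kcal/mol is the shift of the ethyl member's reaction energy and +17.4 kcal/mol that of the 2-fluorophenyl member's: the difference goes from +1.2 kcal/mol to +0.5 kcal/mol, a change of 0.7 kcal/mol.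

For 1,131 pairs from 621 reactions of the class, 0.7 kcal/mol is the median size of a difference's change, 17.4 kcal/mol that of a reaction energy's shift; in eight pairs out of ten the change is 1.4 kcal/mol or less; ranking is possible in electronic energy for 879 pairs: in free energy the ranking comes out the same in 802, opposite in none, too close to call in 77; this pair was itself counted.

In the case of one more pair from this class, the difference in electronic energy is kept as the estimate in free energy, with 1.4 kcal/mol either way covering eight cases out of ten; the ranking is kept in 802 of 879 ranked pairs; one reaction energy alone shifts by 17.4 kcal/mol in the median, at least double the 0.7 kcal/mol of a difference; what is measured is the change of the kind of energy, not the error of the harmonic treatment.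

For this pair the rule is off by 0.7 kcal/mol, a miss within the 1.4 kcal/mol that covers eight pairs in ten; the ranking that can be given in electronic energy, with the ethyl member lower, is too close to call in free energy.

How often such an estimate holds was counted on some computed cases of the class; for further cases it may hold less often.

On the same geometries the more reliable ωB97M-V/def2-TZVP gives electronic reaction energies of -52.1 kcal/mol for the ethyl member and -52.2 kcal/mol for the 2-fluorophenyl member. By those values the two reaction energies are too close to rank.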